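The forecaster pictured the step as a double exchange of neighbouring groups, and it reasoned that the carboxyl carbon and the aminooxy oxygen would swap places in one motion while the bond between the two backbone carbons stayed intact. The structures themselves set the task. The reactant `C[CH:5]([O:8]N)[CH:2](N)[C:4](=O)O` has the aminooxy oxygen O8 on C5, the carbon that also bears the methyl group, and the carboxyl carbon C4 on C2, the carbon that also bears the amino group. In the product `C[CH:5]([C:4](=O)O)[CH:2](N)[O:8]N` the two groups have changed places. Two bonds form, C5-C4 and C2-O8. Two bonds break, C2-C4 and C5-O8. The four reacting atoms make up a ring of four at the saddle point.

The forecaster reasoned that two strong single bonds would have to be stretched at once while each migrating group bridged two carbons with only weak bonding. It thought that neither group should bridge well, since the carboxyl carbon would have no lone pair to offer and the oxygen was thought to keep its lone pairs tightly. The forecaster judged that the amino group on C2 and the methyl group on C5 could give only small help to any positive character arising at those carbons (mistakenly in the case of the amino group, which is a strong π donor). From this it expected a very high barrier. The forecaster argued that the two isomers should be close in energy, and it concluded that the transition state would therefore be central. For the carboxyl carbon it expected the breaking and the forming bond to be of nearly equal length at the saddle point, with the breaking one expected to be somewhat the shorter.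

The geometry of the saddle point comes next: the calculation gives C5-C4 at 2.18 Å and C2-O8 at 2.33 Å and C2-C4 at 2.31 Å and C5-O8 at 2.04 Å at the transition state. A word on terms: by bond order is meant the Wiberg bond order in the IAO basis, by charge the IAO charge, at B3LYP-D3(BJ)/def2-SVP on the data set's geometries. For the two bonds of the carboxyl carbon the calculation gives a C5-C4 bond order of 0.30 at the transition state and a C2-C4 bond order of 0.18. For the two bonds of the oxygen it gives a C2-O8 bond order of 0.12 and a C5-O8 bond order of 0.31. On how far the carbon bonds have changed: C5-C4 stands at 31% of its change in bond order, and C2-C4 stands at 82% of its change in bond order. On the oxygen bonds: C2-O8 stands at 12% of its change in bond order, and C5-O8 stands at 68% of its change in bond order. Over the whole ring, the four forming and breaking bonds have made 48% of their change in bond order on average, and the calculation gives a synchronicity of 0.63 at the transition state.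

The question of height needs a convention: what follows is electronic energy at B3LYP-D3/TZVP in the gas phase wherever nothing else is named, with each barrier counted from the reactant as the data set optimised it on its own. The energies are the RGD1 data set's own, at B3LYP-D3/TZVP; the set assigned the saddle point to this reaction with a trained classifier and reports no path followed from it at a DFT level; bond orders and charges are ours, at B3LYP-D3(BJ)/def2-SVP on the data set's geometries. For the forward direction the calculation gives a barrier in electronic energy at B3LYP-D3/TZVP in the gas phase (above the reactant as the data set optimised it on its own) that comes to 74.2 kcal/mol. For the balance between the two isomers it gives a reaction energy in electronic energy at B3LYP-D3/TZVP in the gas phase (between the molecules of the two sides, each as the data set optimised it on its own) that comes to -8.5 kcal/mol. At this level the calculation puts the two isomers further apart in energy than the forecaster expected, with the product the lower. For the way back it gives an 82.6 kcal/mol reverse barrier in electronic energy at B3LYP-D3/TZVP in the gas phase (above the product as the data set optimised it on its own).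

The verdicts can now be taken item by item. On the barrier: the blind forecast of 62.0 kcal/mol for the barrier in electronic energy at B3LYP-D3/TZVP in the gas phase (above the reactant as the data set optimised it on its own) lies 12.2 kcal/mol under the calculated value. On the position of the saddle point: the blind forecast that the transition state would be central holds: the saddle point is central. On the forming bond of the carboxyl carbon: the blind forecast of 2.12 Å for C5-C4 at the transition state is 0.06 Å shorter than the calculated value and counts as a hit. On its breaking bond: the forecast of 2.05 Å for C2-C4 is 0.26 Å shorter than the calculated value.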